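`Br[c:4]1[cH:5][cH:6]o[cH:3]1.C[N:9]=[O:8]`

Six atoms make up the ring in which the bonds change: C3, C4, C5 and C6 of a furan, and N9 and O8 of a nitroso group. The reaction as drawn is `Br[c:4]1[cH:5][cH:6]o[cH:3]1.C[N:9]=[O:8]>>C[N:9]1[C@@H:6]2O[C@@H:3]([C:4](Br)=[CH:5]2)[O:8]1`. One molecule, `Br[c:4]1[cH:5][cH:6]o[cH:3]1`, is a furan with a single bromine atom. Its five-membered ring holds the ring oxygen, bonded to C3 and to C6, and four carbons in the sequence C3, C4, C5, C6. The bromine sits on C4, next to C3 on one side and C5 on the other, while C3, C5 and C6 each carry one hydrogen. The other molecule, `C[N:9]=[O:8]`, is nitrosomethane: a methyl group sits on N9, and N9 is doubly bonded to O8, which carries no further group.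

Two new bonds form, and no bond breaks. C6-N9 forms between the nitrogen and the ring carbon that has only hydrogen on its carbon neighbour's side, and C3-O8 forms between the oxygen and the ring carbon beside the bromine-bearing C4. C6-C5 drops to a single bond, and C4-C3 drops to a single bond. C5-C4 rises to a double bond. N9-O8 drops to a single bond. The approach taken on this path is the exo one.

The product, `C[N:9]1[C@@H:6]2O[C@@H:3]([C:4](Br)=[CH:5]2)[O:8]1`, is bicyclic, with C3 and C6 as its bridgeheads, each now carrying four single bonds. Three bridges join them: the ring oxygen alone, the pair C4 and C5 with their double bond, and the pair O8 and N9. The bromine remains on C4, now a carbon of the double bond and a neighbour of the bridgehead C3, which holds O8. The methyl group remains on N9, which is bonded to the bridgehead C6 and to O8.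

This reaction's class has a card, which rests on 54 reactions of our own computing; each is, as drawn, a hetero-Diels-Alder reaction of a diene with a heterodienophile, and has a path that joins its two ends; all of them are computed here along the path that takes the exo approach, form pairings other than those of a cyclopentadiene, a furan, butadiene or a 1-substituted open-chain diene with an aliphatic aldehyde, and have 7 to 10 non-hydrogen atoms in all. The level is ωB97M-V/def2-TZVP//B3LYP-D3(BJ)/def2-SVP in the gas phase, the energies are electronic, and a barrier counts from the separated molecules. On the card the middle eight tenths of the barriers run from 19.9 kcal/mol to 29.4 kcal/mol, around a median of 22.3 kcal/mol. Tried on its own members, each left out in turn, the median of the others misses the calculated barrier by 2.8 kcal/mol on the mean; 52% of these estimates lie within two kcal/mol. This reaction's own estimate, made without it, is 22.3 kcal/mol. The calculation gives a barrier of 22.4 kcal/mol. Among the card's barriers this one lies inside the span that holds eight of ten. The estimate came out 0.1 kcal/mol too low, a miss smaller than the card's mean error of 2.8 kcal/mol. At the saddle point, for C6-N9 the card's middle eight tenths run from 1.74 Å to 2.08 Å, the card's estimate is 1.95 Å, the calculated length 1.73 Å; for C3-O8 the card's middle eight tenths run from 2.00 Å to 2.30 Å, the card's estimate is 2.19 Å, the calculated length 2.20 Å. By how far its bonds have changed, this is a central transition state.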